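How close can someone come to this ring closure from the structures alone, and in which direction does the estimate miss?

Let us go through it slowly. The forecaster could see the structures, the bonds that change, the level and the medium, and it could see no number from the calculation. You can read the same drawing yourself: `Clc1ccc([C:5]#[N+:1][S-:3])cc1.[CH:6]#[CH:4]>>Clc1ccc(-[c:5]2[n:1][s:3][cH:4][cH:6]2)cc1`. As drawn, from left to right, this step is a 1,3-dipolar cycloaddition of a nitrile sulfide to an alkyne. Partner A is `[S-:3][N+:1]#[C:5]c1ccc(Cl)cc1`, which bears N1, S3 and C5, and partner B is `[CH:6]#[CH:4]`, which bears C4 and C6.

Start with what the drawing shows. In partner A, a carbon-nitrogen triple bond joins C5 to N1, and N1 carries S3. The formal positive charge stands on N1 and the formal negative charge on S3. C5 also carries a benzene ring with a chlorine atom in the para position. Partner B is nothing but a carbon-carbon triple bond between C4 and C6, with a hydrogen on each carbon. The product contains a five-membered ring in which nitrogen and sulfur are neighbours. Two bonds form on the way there, C5-C6 and S3-C4.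

Now the forecaster's reasoning. It reasoned that partner A would be a fragile dipole of high energy, with a weak nitrogen-sulfur bond and a very polarizable sulfur end. The forecaster thought partner B would be a poor partner for lack of any polarizing substituent. It judged that the reactivity of the dipole should outweigh that weakness, and it guessed a barrier from this balance. For the geometry, the forecaster expected C5, the harder and more directional end, to stand closer to its partner atom. It thought the large, soft sulfur should reach C4 from a longer distance. The forecaster reasoned that a high-energy dipole and a strongly exothermic ring closure should place the transition state early, with both new bonds still long.

Now to the calculation, beginning with the shape of the path. The path has a single stage, and the saddle point on it has a single imaginary frequency of 384i cm-1. For the energies, unless something else is named, an energy here is an electronic energy with zero-point energy at ωB97M-V/def2-TZVP on geometries from B3LYP-D3(BJ)/def2-SVP in the gas phase, and a barrier is counted from the complex of the two partners. A first figure from the calculation is a 6.4 kcal/mol barrier in electronic energy above the separated molecules at B3LYP-D3(BJ)/def2-SVP in the gas phase. Counted from the complex, the climb comes out as a 15.1 kcal/mol barrier in electronic energy with zero-point energy above the complex of the two partners at ωB97M-V/def2-TZVP//B3LYP-D3(BJ)/def2-SVP in the gas phase. The blind forecast of 14.0 kcal/mol for the barrier in electronic energy with zero-point energy above the complex of the two partners at ωB97M-V/def2-TZVP//B3LYP-D3(BJ)/def2-SVP in the gas phase was 1.1 kcal/mol too low, which counts as a hit. The path ends with a -79.9 kcal/mol reaction energy in electronic energy with zero-point energy between the minima at the two ends of the path at ωB97M-V/def2-TZVP//B3LYP-D3(BJ)/def2-SVP in the gas phase.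

What does each partner pay to reach the geometry of the saddle point? The electronic distortion energy of partner B at B3LYP-D3(BJ)/def2-SVP in the gas phase, 5.4 kcal/mol, is smaller than that of partner A, 12.8 kcal/mol. Against those costs stands an electronic interaction energy of -11.9 kcal/mol between the two distorted partners at the transition state at B3LYP-D3(BJ)/def2-SVP in the gas phase.

Next come the distances. The finished ring has a C5-C6 distance of 1.44 Å at the product end of the path. Going back along the path, the optimised structure has a C5-C6 distance of 2.28 Å at the transition state. The forecast of 2.25 Å for C5-C6 was 0.03 Å too short, which counts as a hit. Read the sulfur side the same way: the finished ring has an S3-C4 distance of 1.72 Å at the product end of the path. Back along the path one meets an S3-C4 distance of 2.77 Å at the transition state. The forecast of 2.45 Å for S3-C4 was 0.32 Å too short.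

Last, the electrons. The bond orders are of Wiberg's kind, in the IAO basis and the charges are IAO charges, at B3LYP-D3(BJ)/def2-SVP. The two triple bonds of the partners show a bond order of 2.15 for C5-N1 at the transition state and a bond order of 2.70 for C6-C4. Between the partners, partner A has given up 0.04 e of charge at the transition state, and partner B has taken up 0.04 e of charge at the transition state. At the sulfur atom the calculation has S3 with a charge of -0.09 e at the reactant end of the path and S3 with a charge of 0.04 e at the transition state. The bond order of C5-C6 at the transition state, 0.24, and that of S3-C4, 0.22, are about the same.

How far have the new bonds come? C5-C6 has made 20% of its change in bond order at the transition state, and S3-C4 has made 18% of its change in bond order. At the transition state, C5-C6 and S3-C4 are about equally far along, with a synchronicity of 0.95 at the transition state. The two forming bonds have made 19% of their change in bond order on average at the transition state. The blind forecast that the transition state would be early holds: the saddle point is early.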